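Read straight from the drawing, `COC(=O)O[CH:1]=[CH2:7].N#Cc1cccc([C:5](=[O:6])[O:9][OH:8])c1>>COC(=O)O[C@H:1]1[CH2:7][O:8]1.N#Cc1cccc([C:5]([OH:6])=[O:9])c1` puts an oxygen of a carbonate group on one alkene carbon and two hydrogens on the other. As drawn, from left to right, this step is an epoxidation of an alkene by a peracid (the Prilezhaev reaction).

The alkene partner is `[CH2:7]=[CH:1]OC(=O)OC`. Its C1 carries one hydrogen and the oxygen that links it to the carbonyl carbon of the carbonate, and that carbonyl carbon bears a methoxy group as well. Its C7 is a plain methylene end. The oxidant is `N#Cc1cccc([C:5](=[O:6])[O:9][OH:8])c1`, a benzene ring with two groups set meta to each other: a cyano group and the peracid group. In the peracid group C5 stands on the ring and holds the carbonyl oxygen O6 and the peroxy oxygen O9. O9 is joined to O8, and O8 carries the hydrogen H8. Of the reacting atoms, C1 and C7 belong to the alkene, while C5, O6, O9, O8 and H8 belong to the peracid.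

Now the step itself. O8 is the atom that crosses to the alkene. C7-O8 forms and C1-O8 forms, so both alkene carbons end up bonded to the same oxygen. C7-C1 drops to a single bond. The product on that side is `COC(=O)O[C@H:1]1[CH2:7][O:8]1`, whose three-membered ring holds two carbons and one oxygen. The carbonate group is still attached at C1, and C7 is still a methylene carbon, now in the ring.

On the acid side, O8-O9 breaks and O8-H8 breaks. H8 ends up on the carbonyl oxygen, where H8-O6 forms. C5-O6 drops to a single bond and O9-C5 rises to a double bond. The two oxygens on C5 thus swap roles: O6 starts as the carbonyl oxygen and ends as the hydroxyl oxygen, and O9 goes the other way. C5 stays on the ring throughout. The product on this side is `N#Cc1cccc(C(=O)O)c1`, a carboxylic acid with the cyano group still in its place. Counting from the drawing, three bonds form and two break, and three further bonds change order.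

At B3LYP-D3(BJ)/def2-SVP in the gas phase: electronic energies, counted from the complex of the two partners; a bond's progress is the share made of its change in Wiberg bond order between the path's two ends. This step's barrier is 20.8 kcal/mol and its reaction energy -53.2 kcal/mol. The saddle point in numbers: C7-O8 2.05 Å (bond order 0.35), C1-O8 2.14 Å (bond order 0.24), H8-O6 1.69 Å (bond order 0.13), O8-H8 1.00 Å (bond order 0.73) and O8-O9 1.84 Å (bond order 0.50). At the saddle point the several forming and breaking bonds have come 25% of their way on the mean; its class, 120 steps computed alike, has a median of 28%, with eight of ten from 23% to 32%: this step lies inside that span. Cut in two at their median reaction energy, -52.6 kcal/mol, these steps part so: the more downhill half has its saddle points at a median of 27%, the other half at 29%: in this class the bonds have come less far at the saddle points of the more downhill steps; this step is of the more downhill half. From class to class: of the 87 classes computed alike, the third whose median reaction energies are the most downhill (-107.9 kcal/mol to -31.5 kcal/mol) has its classes' saddle points at a median of 27%, the middle third 39%, the third at the uphill end (-9.5 kcal/mol to +39.7 kcal/mol) 51%; this step's class, at -52.6 kcal/mol, is of the first third; for related steps textbooks know this direction, the more downhill the earlier the saddle point, as the Hammond postulate. Within 5 points of the median of this step's class: there lie eight of ten or more of its steps, and so much a next step of the class has to allow for; less far the more downhill that next step is.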